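Which bonds have to be made and broken in `[CH:4]#[N+:3][NH-:2].c1csc([CH:9]=[O:8])c1>>c1csc([C@@H:9]2[NH:2][N:3]=[CH:4][O:8]2)c1`?

The step drawn here, read from left to right, is a 1,3-dipolar cycloaddition of a nitrile imine to a carbonyl group.

Two bonds form, C4-O8 and N2-C9, and none is drawn as breaking. C4-N3 drops from a triple to a double bond, and O8-C9 drops to a single bond.

What are the two molecules? One is a chain of three heavy atoms: C4 carries one hydrogen and a triple bond to N3, N3 carries a formal positive charge, and N2 carries one hydrogen and a formal negative charge. The other is the aldehyde of thiophene. Its carbonyl carbon C9 carries one hydrogen and is attached to the ring carbon next to sulfur, and O8 is its carbonyl oxygen.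

What does the product contain? It has a new five-membered ring, with the atoms in the order C9, N2, N3, C4, O8, and neither formal charge remains. C9 is now a stereocentre, drawn as one configuration, and bears hydrogen, the thiophene ring, O8 and N2.

Barriers are heights above the separated molecules; the level is B3LYP-D3(BJ)/def2-SVP throughout, and the kind of energy is electronic; every structure stays as optimised in the gas phase; a solvent model changes the energy alone. This step's barrier stands at 6.2 kcal/mol in the gas phase and at 8.0 kcal/mol in a conductor-like polarizable continuum model of toluene, and the shift is +1.8 kcal/mol. In the class as counted, 54 steps, eight of ten shifts lie from +1.0 kcal/mol to +2.1 kcal/mol, around a median of +1.6 kcal/mol; this step belongs to those counted and lies within that span. Where a further step of this class comes in, the class's rule gives that step's barrier in the conductor-like model of toluene as the one in the gas phase plus 1.6 kcal/mol, plus or minus 0.6 kcal/mol (so far does the span reach from its median); the margin tells how well the one medium's barrier can stand in for the other's, nothing on the continuum model's accuracy. Worked through for this step, 6.2 kcal/mol plus 1.6 kcal/mol equals 7.8 kcal/mol; in the conductor-like model of toluene the calculation finds 8.0 kcal/mol, so that 0.2 kcal/mol lies between the two, inside the margin; had nothing been added, 1.8 kcal/mol would lie between the two.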